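In `CC/[CH:9]=[N+:7](/C)[O-:4]`, C9 carries an ethyl group and one hydrogen and is doubly bonded to N7; N7 carries a methyl group and O4, and the drawing puts a formal positive charge on N7 and a formal negative charge on O4. N7 stands between C9 and O4, so these three atoms form a chain whose two ends are C9 and O4. In `CCC[CH:5]=[CH2:2]`, C5 carries a propyl group and one hydrogen and is doubly bonded to C2, a methylene end. The two partners give `CCC[C@@H:5]1[C@H:9](CC)[N:7](C)[O:4][CH2:2]1`, where the propyl group stays on C5, the ethyl group stays on C9 and the methyl group stays on N7. The step drawn here, read from left to right, is a 1,3-dipolar cycloaddition of a nitrone to an alkene. Two bonds form, C9-C5 and O4-C2: the drawing joins the propyl-bearing carbon C5 to C9 and the methylene end C2 to O4. The product as drawn holds a ring of five atoms: C5, C9, N7, O4 and C2. C9-N7 drops to a single bond, and C5-C2 drops to a single bond. The drawing of the ring shows no formal charge on N7 or O4.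

In the calculation the transition state is exo, with propyl as the reference group, and its reacting atoms form a ring of five. The atom pairs to watch along the path are C9 with C5 and O4 with C2. The bond orders are of Wiberg's kind, in the IAO basis. Unless something else is named, an energy here is an electronic energy at B3LYP-D3(BJ)/def2-SVP in the gas phase and a barrier is counted from the complex of the two partners. For C9-C5 and O4-C2, the point at 3% of the stretch of the path in which the bonds change has an electronic energy at B3LYP-D3(BJ)/def2-SVP in the gas phase of 8.2 kcal/mol above the complex of the two partners, with 2.76 Å for C9-C5 (bond order 0.05), 2.61 Å for O4-C2 (0.06).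

Where does the transition state lie? The transition state is reached at 53% of the stretch of the path in which the bonds change. Judged by how far the bond changes have come, the transition state is early. How high does it stand? The calculation gives a 19.4 kcal/mol barrier at B3LYP-D3(BJ)/def2-SVP in the gas phase, in electronic energy, above the complex of the two partners. Beside it stands a 22.4 kcal/mol barrier at ωB97M-V/def2-TZVP//B3LYP-D3(BJ)/def2-SVP in the gas phase, in electronic energy, above the complex of the two partners. The path has a single stage.

How do C9-C5 and O4-C2 stand beyond the transition state? The point at 75% of the stretch of the path in which the bonds change has an electronic energy at B3LYP-D3(BJ)/def2-SVP in the gas phase of 11.4 kcal/mol above the complex of the two partners, with 1.90 Å for C9-C5 (bond order 0.73), 1.87 Å for O4-C2 (0.66). From the point at 75% of that stretch the energy has 30.9 kcal/mol yet to fall to the minimum at the product end of the path. The step has a reaction energy of -19.5 kcal/mol at B3LYP-D3(BJ)/def2-SVP in the gas phase, in electronic energy, between the minima at the two ends of the path.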